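`C/[N:7]=[N+:5](\C)[N-:3]c1ccc(Br)cc1.C[C:2]#[CH:1]>>C[N:7]1[N:5](C)[N:3](c2ccc(Br)cc2)[CH:1]=[C:2]1C`

`C/[N:7]=[N+:5](\C)[N-:3]c1ccc(Br)cc1.FC(F)(F)[C:2]#[CH:1]>>C[N:7]1[N:5](C)[N:3](c2ccc(Br)cc2)[CH:1]=[C:2]1C(F)(F)F`

One class holds both reactions shown: taken from left to right as drawn, either one is a 1,3-dipolar cycloaddition of an azimine to an alkyne.

The methyl member and the trifluoromethyl member start from one azimine, `C/[N:7]=[N+:5](\C)[N-:3]c1ccc(Br)cc1`, an open chain of the three nitrogen atoms N7, N5 and N3, with a methyl group on N7, a methyl group on N5 and a bromophenyl ring on N3. As drawn, N5 carries a formal positive charge and N3 a formal negative charge. The partner on the left-hand side is an alkyne, `[CH:1]#[C:2]C` in the methyl member and `[CH:1]#[C:2]C(F)(F)F` in the trifluoromethyl member, with a hydrogen on C1. The right-hand side of each member is one uncharged molecule, a five-membered ring closed through N7, N5, N3, C1 and C2. Two bonds are new there: N7-C2 forms and N3-C1 forms. N7-N5 drops to a single bond, and C2-C1 is a triple bond on the left-hand side and a double bond on the right-hand side. No pair of atoms bonded on the left-hand side is parted on the right-hand side. The one group changed from member to member is the group on C2, methyl in the one and trifluoromethyl in the other. On each side it stands on C2 itself, an atom whose bonds change: on the left-hand side at the substituted end of the alkyne, on the right-hand side on the ring carbon between N7 and C1.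

The four numbers rest on the structures optimised at B3LYP-D3(BJ)/def2-SVP; only the level changes; the reaction energies stay electronic and in the gas phase; two reaction energies within 1.0 kcal/mol of each other are too close to call; otherwise the more negative one is named as the lower; both reaction energies are defined alike: the difference between the separate, relaxed molecules of the two sides, with the left-hand side subtracted.

For the reaction energy at B3LYP-D3(BJ)/def2-SVP the calculation returns -54.9 kcal/mol for the methyl member and -62.7 kcal/mol for the trifluoromethyl member; the difference comes to 7.8 kcal/mol, and the lower value belongs to the trifluoromethyl member.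

The methyl member has a reaction energy of -47.0 kcal/mol at B3LYP-D3(BJ)/def2-TZVP, the trifluoromethyl member one of -53.6 kcal/mol; the trifluoromethyl member's reaction energy is the lower of the two, by 6.6 kcal/mol.

The difference, the trifluoromethyl member's reaction energy less the methyl member's, is itself a reaction energy: that of a formal exchange, the trifluoromethyl member's reaction run forwards and the methyl member's run backwards.

Between B3LYP-D3(BJ)/def2-SVP and B3LYP-D3(BJ)/def2-TZVP the shifts in reaction energy are +7.9 kcal/mol for the methyl member, +9.1 kcal/mol for the trifluoromethyl member; the difference between the two changes by 1.2 kcal/mol, from -7.8 kcal/mol to -6.6 kcal/mol.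

In this class, where 570 pairs of 377 reactions are counted, signs aside, the median is 9.5 kcal/mol for a reaction energy's shift and 1.1 kcal/mol for a difference's change, and 1.8 kcal/mol bounds the change in eight pairs out of ten; ranking is possible at B3LYP-D3(BJ)/def2-SVP for 447 pairs: at B3LYP-D3(BJ)/def2-TZVP the ranking comes out the same in 411, opposite in none, too close to call in 36; that count includes this pair.

For a pair of the class that was not counted, estimate the difference at B3LYP-D3(BJ)/def2-TZVP by the one at B3LYP-D3(BJ)/def2-SVP; eight times out of ten the two lie within 1.8 kcal/mol; in 411 of the 447 ranked pairs the lower member stays the same; the 1.1 kcal/mol of a difference compares with 9.5 kcal/mol for a reaction energy on its own: at least double; whether either level is right in itself, these counts do not say.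

In this pair the difference changes by 1.2 kcal/mol, within the rule's 1.8 kcal/mol; and the trifluoromethyl member keeps the lower reaction energy from B3LYP-D3(BJ)/def2-SVP to B3LYP-D3(BJ)/def2-TZVP.

How often such an estimate holds was counted on some computed cases of the class; for further cases it may hold less often.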